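`COC(=O)[C:3](C(C)=O)=[N+:6]=[N-:2].c1coc([C:5]#[CH:9])c1`

The case pairs a diazo compound with a terminal alkyne, and the groups on the reacting atoms can be read straight from the drawing. In the diazo compound, C3 is bonded to N6, and N2 is the outer nitrogen of the chain. C3 carries a methyl ester on one side and an acetyl group on the other, so two carbonyl groups sit directly on the carbon that bears the chain. In the alkyne, C9 bears a hydrogen, and C5 bears a furan ring, attached through the ring carbon next to the oxygen.

The reaction as drawn is `COC(=O)[C:3](C(C)=O)=[N+:6]=[N-:2].c1coc([C:5]#[CH:9])c1>>COC(=O)[C@:3]1(C(C)=O)[N:6]=[N:2][CH:9]=[C:5]1c1ccco1`. The step drawn here, read from left to right, is a 1,3-dipolar cycloaddition of a diazo compound to an alkyne.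

Reading the two sides against each other, two bonds form, C3-C5 and N2-C9, and they close a five-membered ring that runs C3, N6, N2, C9, C5. The alkyne carbon with the furan ring goes to the carbon of the diazo unit, and the alkyne carbon with the hydrogen goes to the outer nitrogen. C3-N6 drops to a single bond, and C5-C9 is drawn triple on the left and double on the right. In the drawn product, N6 and N2 stand joined in the ring by a double bond, C3 holds both the ester and the acetyl group, and C9 keeps its hydrogen.

What remains open are heights and distances along the path, and these need a convention. What follows is electronic energy at B3LYP-D3(BJ)/def2-SVP in the gas phase, with each barrier counted from the complex of the two partners, wherever nothing else is named. The bond orders are of Wiberg's kind, in the IAO basis.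

The atoms to watch are C3 and C5 on one side, N2 and C9 on the other. In the calculation, once 26% of the stretch of the path in which the bonds change lies behind, the electronic energy at B3LYP-D3(BJ)/def2-SVP in the gas phase has come to 24.1 kcal/mol above the complex of the two partners; C3-C5 measures 2.45 Å (bond order 0.17), N2-C9 measures 2.13 Å (0.28).

Where does the transition state lie? The transition state comes at 35% of the stretch of the path in which the bonds change. How far have the two forming bonds come at the transition state? The two forming bonds have made 31% of their change in bond order at the transition state, on average: by that measure (under 40% early, over 60% late) it is early; where it lies on the way, in per cent of the stretch, is another measure. How high does the transition state stand? The calculation gives a 25.3 kcal/mol barrier in electronic energy above the complex of the two partners at B3LYP-D3(BJ)/def2-SVP in the gas phase. Beside it stands a 28.9 kcal/mol barrier in electronic energy above the complex of the two partners at ωB97M-V/def2-TZVP//B3LYP-D3(BJ)/def2-SVP in the gas phase.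

Attention now returns to C3-C5 and N2-C9. In the computed path, once 98% of the stretch of the path in which the bonds change lies behind, the electronic energy at B3LYP-D3(BJ)/def2-SVP in the gas phase has come to 21.1 kcal/mol below the complex of the two partners; C3-C5 measures 1.59 Å (bond order 0.93), N2-C9 measures 1.44 Å (1.11).

The point at 98% of that stretch is not the path's end: its energy stands 15.4 kcal/mol above the minimum at the product end of the path. Across the step the calculation finds a reaction energy that comes to -36.5 kcal/mol in electronic energy between the minima at the two ends of the path at B3LYP-D3(BJ)/def2-SVP in the gas phase.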